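`N[C:5](O/[CH:1]=[CH:9]/O)=[O:8]`

I start with the ring in which everything happens. Four atoms make it: C5, C1, C9 and O8. I trace them in the reactant, `N[C:5](O/[CH:1]=[CH:9]/O)=[O:8]`. C5 is the carbon of the carbamate group. It carries the amino group, the double-bonded oxygen O8, and an ester-type oxygen that leads on to C1. C1 is double-bonded to C9, and C9 bears a hydroxyl group.

Now the product, `N[C:5]12O[CH:1]1[CH:9](O)[O:8]2`. Here C5 is bonded to C1, and C9 is bonded to O8. I write the list down. C5-C1 forms. C9-O8 forms. C1-C9 drops to a single bond. C5-O8 drops to a single bond. The whole change reads `N[C:5](O/[CH:1]=[CH:9]/O)=[O:8]>>N[C:5]12O[CH:1]1[CH:9](O)[O:8]2`.

I check the rings of the product as drawn. C5, the ester-type oxygen and C1 close a ring of three atoms. C5, C1, C9 and O8 close a ring of four atoms. The two rings share one edge, so the product is bicyclic.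

My questions are these. Do the two new bonds close together or one after the other? Where on the path does the transition state lie? How high is the barrier?

I need two conventions before I read any number. One is on the bonds: bond orders are Wiberg bond orders in the IAO basis. The other is on the energies: unless something else is named, an energy here is an electronic energy at B3LYP-D3(BJ)/def2-SVP in the gas phase, and a barrier is counted from the minimum at the reactant end of the path.

I walk the path from the reactant end. At the start of the stretch I look at the two gaps across the ring, carbon to carbon and carbon to oxygen. In the calculation, 1% into the stretch of the path in which the bonds change, the electronic energy at B3LYP-D3(BJ)/def2-SVP in the gas phase stands at 42.5 kcal/mol above the minimum at the reactant end of the path; C5-C1 is 2.20 Å long (bond order 0.01), C9-O8 is 2.11 Å long (0.11).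

Next I want the top of the path. I ask where it stands within the stretch. The computed path says that the transition state comes at 68% of the stretch of the path in which the bonds change.

Then I step over the top and look at the same two contacts again, with their lengths and their bond orders side by side. There, 75% into the stretch of the path in which the bonds change, the electronic energy at B3LYP-D3(BJ)/def2-SVP in the gas phase stands at 73.8 kcal/mol above the minimum at the reactant end of the path; C5-C1 is 1.82 Å long (bond order 0.52), C9-O8 is 1.51 Å long (0.79).

That gives me two snapshots of each new bond. I leave the reading of them as they stand and turn to the sequence. Which of the two new bonds goes ahead of the other? On this the calculation is plain: along the path C5-C1 lags behind C9-O8.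

One question is left, the height of the climb. For the path I have just walked, the calculation gives a barrier of 74.7 kcal/mol in electronic energy above the minimum at the reactant end of the path at B3LYP-D3(BJ)/def2-SVP in the gas phase. On the same geometries, the second level returns a barrier of 69.5 kcal/mol in electronic energy above the minimum at the reactant end of the path at ωB97M-V/def2-TZVP//B3LYP-D3(BJ)/def2-SVP in the gas phase.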